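The bonds to be made and broken are read from `C[N:6]([C:7](CC#N)=[O:4])[Si:5](C)(C)C>>C/[N:6]=[C:7](\CC#N)[O:4][Si:5](C)(C)C`: Si5-O4 forms and Si5-N6 breaks. The step drawn here, read from left to right, is a 1,3-shift of a silyl group from nitrogen to oxygen. The reactant `C[N:6]([C:7](CC#N)=[O:4])[Si:5](C)(C)C` is a silylated amide. Its nitrogen, N6, carries three groups: a methyl group, the trimethylsilyl group through Si5, and the carbonyl carbon C7. C7 is joined to O4 by a drawn double bond, and its third substituent is a methylene group that bears the cyano group. O4 has no other partner in this structure. Si5 has four bonds: three to methyl groups and one to N6. The reacting atoms are linked as a chain of four, running O4, C7, N6, Si5, with silicon at one end and oxygen at the other. Outside that chain, every group stays on the atom that holds it in the reactant: the three methyl groups on Si5, the methyl group on N6, and the methylene group on C7 with its cyano group. No hydrogen changes place, and no carbon-carbon bond is touched. Within the chain, N6-C7 rises to a double bond and C7-O4 drops to a single bond, each as the structures show it. The product `C/[N:6]=[C:7](\CC#N)[O:4][Si:5](C)(C)C` is a silyl imidate. Its O4 bears the trimethylsilyl group, its N6 bears the methyl group as the sole substituent beside C7, and across the new double bond the methyl group stands on the same side as the methylene group. Barriers from the reactant at its lowest located minimum, in electronic energy, in the gas phase, on geometries optimised at B3LYP-D3(BJ)/def2-SVP. The barrier of this step: 19.6 kcal/mol at M06-2X/def2-TZVP; 18.1 kcal/mol at ωB97M-V/def2-TZVP; the move, -1.5 kcal/mol. Eight of ten of the 137 steps of its class computed alike show a move between -1.7 kcal/mol and -0.6 kcal/mol, with a median of -1.3 kcal/mol: this step lies inside that span. For a next step of this class computed alike: add the class's median to the barrier at M06-2X/def2-TZVP and allow for 0.7 kcal/mol: in eight of ten or more of these steps the sum lay that near the barrier at ωB97M-V/def2-TZVP. On this step itself 19.6 kcal/mol with the median added gives 18.3 kcal/mol, 0.2 kcal/mol from the 18.1 kcal/mol at ωB97M-V/def2-TZVP: within that allowance; with nothing added the two barriers lie 1.5 kcal/mol apart; this step is one of the 137 steps counted.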